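`N#CC[N:3]=[N+:5]=[N-:8].CC[C:2](C)=[CH2:6]`

The bonds to be made and broken run between the labelled atoms N3, N5 and N8 of the azide and C2 and C6 of the alkene in the reaction as drawn, `N#CC[N:3]=[N+:5]=[N-:8].CC[C:2](C)=[CH2:6]>>CC[C@:2]1(C)[N:8]=[N:5][N:3](CC#N)[CH2:6]1`. As drawn, from left to right, this step is a 1,3-dipolar cycloaddition of an azide to an alkene. The azide `N#CC[N:3]=[N+:5]=[N-:8]` is a chain of three nitrogen atoms: N3 carries a cyanomethyl group, a methylene whose carbon holds the cyano group, and is joined by a double bond to N5, which bears the formal positive charge; N5 is joined by a double bond to N8, the terminal atom, which bears the formal negative charge. The alkene `CC[C:2](C)=[CH2:6]` has its double bond C6-C2 at the end of the carbon chain: C6 is a methylene end with two hydrogens, and C2 bears a methyl group and an ethyl group and no hydrogen. Two bonds form, N3-C6 and N8-C2, and no bond breaks; each of the other changes is a change of bond order. N3-N5 drops to a single bond, and C6-C2 drops to a single bond. N5-N8 is drawn as a double bond on both sides of the arrow. N3 meets the methylene end C6, and N8 meets C2, the carbon with the two alkyl groups. The product `CC[C@:2]1(C)[N:8]=[N:5][N:3](CC#N)[CH2:6]1` holds a new ring of five atoms, closed by N3-C6 and N8-C2, and it carries no formal charge. N3 has the cyanomethyl group beside its new bond to C6, N5 and N8 carry no substituent, and C2 is a stereocentre with the methyl group, the ethyl group, N8 and C6 on it, drawn in one configuration. Counted from the separated molecules: electronic energies, gas phase, geometries from B3LYP-D3(BJ)/def2-SVP throughout. -7.6 kcal/mol: by so much this step's barrier moves from B3LYP/def2-SVP, 20.6 kcal/mol, to B3LYP-D3(BJ)/def2-SVP, 13.0 kcal/mol. For that change the class's median is -7.8 kcal/mol over 443 steps computed alike; eight of ten lie between -9.4 kcal/mol and -6.3 kcal/mol; this step lies inside that span. In eight of ten or more of these steps the class's median, added to the barrier at B3LYP/def2-SVP, gave the barrier at B3LYP-D3(BJ)/def2-SVP to within 1.6 kcal/mol: on a next step of the class computed alike allow for that much. For this step too the sum came within the allowance: 12.8 kcal/mol, 0.2 kcal/mol from its barrier at B3LYP-D3(BJ)/def2-SVP.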